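`C[N+:3](C)(C)[N-:1][C:4](=[O:5])[c:8]1cc(F)cc(F)c1`

In the reactant, N3 carries three methyl groups and a formal positive charge, and it is bonded to N1, which carries a formal negative charge and is bonded in turn to the carbonyl carbon C4: `C[N+:3](C)(C)[N-:1][C:4](=[O:5])[c:8]1cc(F)cc(F)c1>>C[N:3](C)C.Fc1cc(F)c[c:8]([N:1]=[C:4]=[O:5])c1`. The step drawn here, read from left to right, is a Curtius-type rearrangement of an N-acyl aminimide, the carbon group passing from the acyl carbon to nitrogen as the tertiary amine leaves.

C4 has two further neighbours in the reactant: O5, held by a double bond, and C8, a carbon of a six-membered benzene ring. That ring has a fluorine on each of the two positions meta to C8 and a hydrogen on each of the other three ring carbons. The reactant is one molecule, neutral overall, with its two opposite charges on adjacent nitrogens.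

The product side has two separate molecules. One is trimethylamine, a neutral molecule built on N3 and its three methyl groups. The other is a difluorophenyl isocyanate, in which ring carbon C8 is bonded to N1, N1 is double-bonded to C4, and C4 is double-bonded to O5. Two bonds are gone on the product side: N1-N3, which held the two nitrogens to each other, and C8-C4, which held the ring to the carbonyl carbon. One bond is new: C8-N1, which puts the ring on the nitrogen. The C4-N1 link, a single bond in the reactant, rises to a double bond. Neither product carries a formal charge. In the isocyanate, C4 has two neighbours, N1 and O5.

All energies are electronic energies in the gas phase; reaction energies are differences between the separate, relaxed molecules of the two sides; the two levels differ in how the energy is computed, not in the structures: the geometries are those of B3LYP-D3(BJ)/def2-SVP. The reaction energy of this step is -24.2 kcal/mol at B3LYP/def2-SVP, -16.6 kcal/mol at B3LYP-D3(BJ)/def2-SVP: a shift of +7.6 kcal/mol. Among the 33 steps counted for this class, the median shift is +7.6 kcal/mol, with eight of ten between +7.3 kcal/mol and +8.0 kcal/mol; this step is among those counted and lies inside that span. As to a further step of the class, the estimate of the reaction energy at B3LYP-D3(BJ)/def2-SVP is the value at B3LYP/def2-SVP plus 7.6 kcal/mol, with a margin of 0.4 kcal/mol, that span's farthest reach from its median; it is the shift's spread that the margin measures: how near either level comes to the true value is another matter. Worked on this step, -24.2 kcal/mol plus 7.6 kcal/mol makes -16.6 kcal/mol: the value at B3LYP-D3(BJ)/def2-SVP, to the tenth; without the median shift the two values lie 7.6 kcal/mol apart.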